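How high is the barrier of the step `CN(C)C(=O)c1ccc[n:3]c1.C[CH2:5][Cl:7]>>CN(C)C(=O)c1ccc[n+:3]([CH2:5]C)c1.[Cl-:7]`, and what does its transition state look like?

The forecaster thought of a single substitution step in which N3 would attack C5 and displace Cl7. The step drawn here, read from left to right, is a Menshutkin-type alkylation of an azine at nitrogen by an alkyl halide. Partner A is `CN(C)C(=O)c1ccc[n:3]c1`, which bears N3, and partner B is `C[CH2:5][Cl:7]`, which bears C5 and Cl7. In partner A the dimethylamide group stands on a ring carbon one atom removed from N3. In partner B, C5 bears a methyl group and Cl7. In the step as drawn, N3-C5 forms and C5-Cl7 breaks.

The forecaster reasoned that the dimethylamide group would pull density from the ring and lower the nucleophilicity of N3. It reasoned that the methyl group on C5 would raise the barrier slightly. The forecaster judged chloride a mediocre leaving group. The forecaster thought that the polar medium would stabilise the forming ion pair and that this help would make the step feasible. The forecaster concluded that the transition state would still lie above the neutral encounter complex.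

For the geometry, the forecaster reasoned that charge separation would favour a structure with C5-Cl7 stretched and N3-C5 forming. The forecaster expected C5-Cl7 to be drawn out beyond a normal carbon-chlorine bond. It expected N3-C5 to remain longer than the final bond by a similar amount. The forecaster reasoned that both bonds would be stretched by comparable fractions and that the transition state would therefore be central.

The calculation locates a saddle point with a single imaginary frequency of 416i cm-1, and the path runs in one stage. The breaking bond shows a C5-Cl7 distance of 1.84 Å at the reactant end of the path and a C5-Cl7 distance of 2.36 Å at the transition state. The forecast of 2.35 Å for C5-Cl7 came out 0.01 Å too short, which counts as a hit. For the forming bond the optimised structure has an N3-C5 distance of 1.49 Å at the product end of the path and an N3-C5 distance of 2.22 Å at the transition state. The forecast of 2.05 Å for N3-C5 came out 0.17 Å too short.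

Lengths are one measure of the structure, and electron counts are another. Bond orders are Wiberg bond orders in the IAO basis and charges are IAO charges, at B3LYP-D3(BJ)/ma-def2-SVP (with p functions on hydrogen). The saddle point carries N3-C5 with a bond order of 0.29 at the transition state and C5-Cl7 with a bond order of 0.46. Set against the two ends of the path, N3-C5 has covered 31% of the way to its product bond order, and C5-Cl7 has covered 52% of the way to its product bond order. The two forming and breaking bonds have made 42% of their change in bond order on average. As for the position of the saddle point, the blind forecast that the transition state would be central holds: the saddle point is central.

The charges of the three reacting atoms start from N3 with a charge of -0.32 e at the reactant end of the path, C5 with a charge of -0.19 e and Cl7 with a charge of -0.19 e. The same atoms then appear as N3 with a charge of -0.19 e at the transition state, C5 with a charge of -0.04 e and Cl7 with a charge of -0.65 e. Between the two molecules, partner A has given up 0.22 e of charge at the transition state, and partner B has taken up 0.22 e of charge at the transition state.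

That leaves the energies. For all of them, the level is ωB97M-V/def2-TZVP//B3LYP-D3(BJ)/ma-def2-SVP (with p functions on hydrogen) in a conductor-like polarizable continuum model of acetonitrile and the energies are given in electronic energy, unless something else is named; a barrier is counted from the complex of the two partners; the geometries were optimised in that medium too. The price of bringing each molecule into its saddle-point shape comes next: the electronic distortion energy of partner A at B3LYP-D3(BJ)/ma-def2-SVP (with p functions on hydrogen) in a conductor-like polarizable continuum model of acetonitrile, 0.2 kcal/mol, is smaller than that of partner B, 21.3 kcal/mol. The two distorted partners then meet with an electronic interaction energy of -8.4 kcal/mol between the two distorted partners at the transition state at B3LYP-D3(BJ)/ma-def2-SVP (with p functions on hydrogen) in a conductor-like polarizable continuum model of acetonitrile. The separated molecules serve as the zero for a barrier of 13.2 kcal/mol in electronic energy above the separated molecules at B3LYP-D3(BJ)/ma-def2-SVP (with p functions on hydrogen) in a conductor-like polarizable continuum model of acetonitrile. The whole step comes out with a -13.7 kcal/mol reaction energy in electronic energy between the minima at the two ends of the path at ωB97M-V/def2-TZVP//B3LYP-D3(BJ)/ma-def2-SVP (with p functions on hydrogen) in a conductor-like polarizable continuum model of acetonitrile. Finally, the calculation arrives at a barrier of 23.9 kcal/mol in electronic energy above the complex of the two partners at ωB97M-V/def2-TZVP//B3LYP-D3(BJ)/ma-def2-SVP (with p functions on hydrogen) in a conductor-like polarizable continuum model of acetonitrile. The blind forecast of 25.0 kcal/mol for the barrier in electronic energy above the complex of the two partners at ωB97M-V/def2-TZVP//B3LYP-D3(BJ)/ma-def2-SVP (with p functions on hydrogen) in a conductor-like polarizable continuum model of acetonitrile came out 1.1 kcal/mol too high, which counts as a hit.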